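Two small molecules meet, and the same four carbon atoms can pair up in two ways. The starting structures are `[CH:7]#[N+:6][CH2-:2]` and `CC(C)[C:4]#[CH:8]`. In the three-atom molecule, C7 carries one hydrogen and is joined to N6 by a triple bond, while C2 is a methylene end. The formal positive charge stands on N6 and the formal negative charge on C2. In the partner, C4 carries the isopropyl group and C8 carries a hydrogen, with a triple bond between these two carbons.

Path 2 is drawn as `[CH:7]#[N+:6][CH2-:2].CC(C)[C:4]#[CH:8]>>CC(C)[C:4]1=[CH:8][CH2:2][N:6]=[CH:7]1`: C7-C4 forms and C2-C8 forms. Path 1 is drawn as `[CH:7]#[N+:6][CH2-:2].CC(C)[C:4]#[CH:8]>>CC(C)[C:4]1=[CH:8][CH:7]=[N:6][CH2:2]1`: C7-C8 forms and C2-C4 forms. Each path makes two new carbon-carbon bonds, and each product is a five-membered ring carrying the isopropyl group. The products are `CC(C)[C:4]1=[CH:8][CH2:2][N:6]=[CH:7]1` and `CC(C)[C:4]1=[CH:8][CH:7]=[N:6][CH2:2]1`. They differ in where the methylene carbon stands: on path 2, C2 is bonded to C8, and on path 1, C2 is bonded to C4.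

What has to be known before the two paths can be set side by side? Where does each transition state stand along its path? Does one new bond run ahead of its partner? How high is each barrier, and where else do the paths differ?

Progress along a path needs a measure, and bond orders are Wiberg bond orders in the IAO basis and charges are IAO charges, at B3LYP-D3(BJ)/def2-SVP. Where, then, do the saddle points stand? The transition state is early in both paths. Is either pair of new bonds uneven? At the transition state of path 2, C2-C8 and C7-C4 are about equally far along. And the rival pairing? At the transition state of path 1, C2-C4 and C7-C8 are about equally far along.

Now for the heights, and the convention comes here: energies are given in electronic energy at ωB97M-V/def2-TZVP//B3LYP-D3(BJ)/def2-SVP in the gas phase and a barrier is counted from the separated molecules, unless something else is named. Do the two barriers differ at all? Going from path 2 to path 1 raises the barrier in electronic energy above the separated molecules at ωB97M-V/def2-TZVP//B3LYP-D3(BJ)/def2-SVP in the gas phase by 1.1 kcal/mol, from 9.4 kcal/mol to 10.5 kcal/mol. Which path does this gap single out? Path 2 is favoured over path 1, of the paths computed.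

A gap of any size invites a check of everything else on offer. Do the two products differ in energy? The reaction energy in electronic energy between the separate, relaxed molecules of the two sides at ωB97M-V/def2-TZVP//B3LYP-D3(BJ)/def2-SVP in the gas phase on path 2, -94.6 kcal/mol, and that on path 1, -94.9 kcal/mol, are about the same. Do the two transition states differ in how they are built? The two paths are about the same in the mean share of their change in bond order that the two forming bonds have made, the charge on C7, the charge on C2 and the synchronicity, all at the transition state.

That leaves the two carbons of the alkyne, which exchange partners between the paths. On path 2, C4 meets C7 and C8 meets C2; on path 1, C4 meets C2 and C8 meets C7. What charge does each of them carry at the saddle point? The calculation has a charge of -0.04 e on C4 at the transition state of path 2 and a charge of -0.28 e on C8. Path 1 shows a charge of -0.08 e on C4 at the transition state of path 1 and a charge of -0.24 e on C8.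

One check remains for a sceptic: how far does the gap hang on the method behind the energies? The barrier in electronic energy above the separated molecules at B3LYP-D3(BJ)/def2-SVP in the gas phase on path 2, 7.2 kcal/mol, and that on path 1, 8.1 kcal/mol, are about the same.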